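`CC(C)/[CH:5]=[CH:1]/[O:8][CH2:7]/[CH:4]=[CH:6]/C`

An isopropyl group sits on C5 and a methyl group on C6, the two terminal atoms of the six-atom chain that reacts: `CC(C)/[CH:5]=[CH:1]/[O:8][CH2:7]/[CH:4]=[CH:6]/C>>CC(C)[C@H:5]([C@@H:6](C)[CH:4]=[CH2:7])[CH:1]=[O:8]`. As drawn, from left to right, this step is a Claisen-type [3,3]-sigmatropic rearrangement of an allyl vinyl or allyl aryl ether, sulfide or amine. The reactant is an open-chain ether with nine carbon atoms, and O8 is its one heteroatom. On one side O8 is bonded to C1, a vinylic carbon that carries one hydrogen and is double-bonded to C5. C5 carries one hydrogen and the isopropyl group, whose branching carbon is attached directly to this reacting atom. On the other side O8 is bonded to C7, a methylene carbon. C7 is joined to C4, and C4 is double-bonded to C6, which carries one hydrogen and the methyl group. Both carbon-carbon double bonds are drawn trans. Beyond their neighbours in the chain, C1, C7 and C4 carry hydrogen alone, so the substituents stand at the two chain ends, one branched and one unbranched.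

Between the two chain ends, the new bond C5-C6 forms. On the oxygen side, O8-C7 breaks, which separates the allylic fragment from O8. C1-O8 rises to a double bond, and C1 and O8 become an aldehyde group. C7-C4 rises to a double bond, and C7 becomes a terminal methylene. C5-C1 drops to a single bond, and C4-C6 drops to a single bond. One bond thus forms and one breaks, while the other four listed bonds change their order. In the product, C5 carries hydrogen, the isopropyl group, the aldehyde carbon C1 and C6. C6 carries hydrogen, the methyl group, C5 and the vinyl group made up of C4 and C7. C5 and C6 are therefore neighbouring stereocentres, each drawn with a defined configuration, whereas both were double-bond carbons in the reactant. The isopropyl and methyl groups, which began at opposite ends of the chain, now stand on adjacent carbons. At the saddle point the six reacting atoms C5, C1, O8, C7, C4 and C6 form a ring with a chair shape.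

At B3LYP-D3(BJ)/def2-SVP in the gas phase: electronic energies, counted from the minimum at the reactant end of the path; a bond's progress is the share made of its change in Wiberg bond order between the path's two ends. The barrier comes to 25.9 kcal/mol, the reaction energy to -13.5 kcal/mol. The saddle point has C5-C6 at 2.39 Å (bond order 0.31) and O8-C7 at 1.99 Å (bond order 0.38). There the two forming and breaking bonds have come 46% of their way on the mean; in its class, 2,117 steps computed alike, the median is 44% and eight of ten lie between 37% and 54%: this step lies inside that span. These steps split at their median reaction energy, -16.3 kcal/mol: the more downhill half has its saddle points at a median of 41%, the other half at 46%: in this class the bonds have come less far at the saddle points of the more downhill steps; this step is of the less downhill half. Beside two other classes computed alike, from the most downhill on, each with its median reaction energy and the median of how far the bonds have come at its saddle points: 57 steps of the kind a 1,3-dipolar cycloaddition of an azomethine imine to an alkyne: -58.7 kcal/mol, 24%; this step's own class, 2,117 steps: -16.3 kcal/mol, 44%; 408 steps of the kind a cheletropic loss of sulfur dioxide from a 3-sulfolene to a diene: +1.1 kcal/mol, 54%. A next step of this step's class has 10 points to allow for around the class's median: eight of ten or more of its steps keep within that; less far the more downhill that next step is. At the more reliable ωB97M-V/def2-TZVP the median reaction energy for the cheletropic loss of sulfur dioxide from a 3-sulfolene to a diene would be about +14 kcal/mol in place of +1.1 kcal/mol.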